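`C/[CH:2]=[CH:1]/[CH-:7][N+:9]#[C:5]c1ccc([N+](=O)[O-])cc1>>C[C@@H:2]1[CH:1]=[CH:7][N:9]=[C:5]1c1ccc([N+](=O)[O-])cc1`

`CC(C)(C)[C:5]#[N+:9][CH-:7]/[CH:1]=[CH:2]/C>>CC(C)(C)[C:5]1=[N:9][CH:7]=[CH:1][C@@H:2]1C`

The pair shown is made of two reactions of a single class: each time, from left to right as drawn, a 1,5-electrocyclisation of a C-vinyl nitrile ylide.

The 4-nitrophenyl member and the tert-butyl member start from the same open chain of five atoms, C2, C1, C7, N9 and C5, with a methyl group on C2. On the left-hand side of each reaction, C1-C2 is a carbon-carbon double bond and C7-C1 a single bond. C7 bears a formal negative charge and N9 a formal positive charge, and N9 is triply bonded to C5. Each right-hand side is a neutral five-membered ring holding one nitrogen. The ring runs through C5, C2, C1, C7 and N9. The bond that the right-hand side has and the left-hand side lacks is C5-C2, which forms between the two ends of the chain. C1-C2 drops to a single bond, and C7-C1 rises to a double bond. C5-N9 is drawn triple on the left and double on the right. No pair of bonded atoms comes apart.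

The one group that is changed sits on C5, on both sides: a 4-nitrophenyl group in the 4-nitrophenyl member, a tert-butyl group in the tert-butyl member. It therefore stands directly on an atom whose bonds change, and on one end of the new bond. In the 4-nitrophenyl member, a carbon of the benzene ring is bonded to C5, and the nitro group stands para to that carbon, further off. In the tert-butyl member, a carbon bearing three methyl groups is bonded to C5.

Which member has the lower, that is the more negative, reaction energy is said only for differences above 1.0 kcal/mol; both reaction energies are defined alike: the difference between the reactant and the product, each at its lowest located minimum, with the left-hand side subtracted; what is compared throughout is the electronic reaction energy in the gas phase; reactants and products keep the structures optimised at B3LYP-D3(BJ)/def2-SVP, at whichever level their energy is computed.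

At B3LYP-D3(BJ)/def2-SVP the 4-nitrophenyl member shows a reaction energy of -39.5 kcal/mol, the tert-butyl member one of -36.5 kcal/mol; the difference comes to 3.0 kcal/mol, and the lower value belongs to the 4-nitrophenyl member.

Taken at ωB97M-V/def2-TZVP, the reaction energy is -50.2 kcal/mol in the 4-nitrophenyl member's case and -46.6 kcal/mol in the tert-butyl member's; the two differ by 3.6 kcal/mol, with the 4-nitrophenyl member the lower.

Run the tert-butyl member's reaction forwards and the 4-nitrophenyl member's backwards, on paper: the energy of that exchange is the tert-butyl member's reaction energy less the 4-nitrophenyl member's.

On going from B3LYP-D3(BJ)/def2-SVP to ωB97M-V/def2-TZVP the reaction energy of the 4-nitrophenyl member shifts by -10.7 kcal/mol, the one of the tert-butyl member by -10.1 kcal/mol; the difference between the two changes by 0.6 kcal/mol, from +3.0 kcal/mol to +3.6 kcal/mol.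

From 108 reactions of this class 121 pairs were formed and counted: by size, reaction energies shift by 8.6 kcal/mol in the median and differences change by 0.7 kcal/mol; eight in ten differences change by no more than 1.2 kcal/mol; a lower member can be named at B3LYP-D3(BJ)/def2-SVP in 82 pairs: at ωB97M-V/def2-TZVP the same member is lower in 77, the other in none, and the call is too close in 5; this pair is one of the pairs counted for the class.

In the case of one more pair from this class, take the difference as it stands at B3LYP-D3(BJ)/def2-SVP and use that value at ωB97M-V/def2-TZVP: eight pairs out of ten stay within 1.2 kcal/mol; in 77 of the 82 ranked pairs the lower member stays the same; a difference changes by 0.7 kcal/mol in the median, a reaction energy on its own shifts by 8.6 kcal/mol: at least twice as much; the counts compare one setting with the other and give no verdict on either level.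

Held against that rule, this pair's difference changes by 0.6 kcal/mol, within the rule's 1.2 kcal/mol; at B3LYP-D3(BJ)/def2-SVP as at ωB97M-V/def2-TZVP, the lower reaction energy belongs to the 4-nitrophenyl member.

How often such an estimate holds was counted on some computed cases of the class; for further cases it may hold less often.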